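A: Here is the structure to read: `N(c1cc(CN)cc(c1)F)c1nc[c:3]([c:2]([n:1]1)-[c:5]1[c:6](cc(c[cH:4]1)F)[O:7]C)[F:9]`. Walk along it for me, starting from the aminomethyl end.

B: The aminomethyl group sits on a benzene ring that also bears a fluorine. An amino bridge leads from that ring to a pyrimidine, and C2 of the pyrimidine bonds to C5 of a second benzene ring. That bond, C5-C2, is the moving part. The step is a turn around the bond between two aromatic rings, through the plane.

A: What flanks that bond?

B: Next to the axis, C6 bears a methoxy group, C4 bears a hydrogen, C3 bears a fluorine and N1 is bare.

A: Behind the energies and geometries stands a neural network potential, OrbMol v2. Tell the forecast first, which was made from the drawing and the motion alone.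

B: Conjugation between the rings favoured flatness, the forecaster began, and a bare ring nitrogen beside the bond usually allowed a nearly flat biaryl. In the flat form, however, O7 sat against N1, pressing two lone-pair-rich atoms together, while H4 was pushed into F9 in a contact judged tight but mild. The methoxy methyl was taken to lie in its ring plane, pointing away from the bond, with little power to relieve the oxygen-nitrogen contact. The forecaster therefore read the flat form as a modest maximum, since no bulky group had to pass another and the conjugation recovered there offset part of the repulsion. The minimum was placed clearly twisted, beyond a simple aryl pyridine, where repulsion balanced the remaining conjugation.

A: How do the rings pass each other in the calculation?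

B: At the saddle point C6 faces N1 and C4 faces C3. The dihedral angle C6-C5-C2-C3 measures 180° at the saddle. The twist of one ring against the other is about 55° at the start, 0° at the transition state and about 55° at the end. The forecast of 44° for the twist at the start was about 11° too narrow.

A: Which atoms come nearest during the passage?

B: Where C6 passes N1, the nearest approach is O7···N1 at 2.59 Å. Where C4 passes C3, the nearest approach is H4···F9 at 1.99 Å.

A: And what happens at the axis itself?

B: C5-C2 runs from 1.48 Å at the start to 1.49 Å at the transition state and to 1.48 Å at the end. The angle C5-C2-N1 stays at 119° throughout.

A: What does the turn cost?

B: Gas-phase electronic energy is meant, measured from the starting minimum, except where stated. The computation finds a barrier of 5.2 kcal/mol in electronic energy. The path began from one starting conformer. The guess of 3.5 kcal/mol for the barrier in electronic energy came out 1.7 kcal/mol too low. The potential aims to copy ωB97M-V in def2-TZVPD. The same passage carries 6.1 kcal/mol as the free energy of activation at 298 K (low modes treated after Grimme).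

A: Where does the path finish?

B: The end lies at 0.0 kcal/mol in electronic energy against the start, which counts as level. In free energy at 298 K, the end minus the start is 0.2 kcal/mol. The passage with C6 facing C3 was not computed.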